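Question: how does the methyl group of `Cc1cnco1` move from one ring carbon to the next, and what does the move cost?

Start from the structures as drawn. The reactant, with labels `c1n[cH:9][c:5]([CH3:6])[o:7]1`, is a five-membered ring that holds one oxygen and one nitrogen. The methyl carbon C6 sits on the ring carbon C5. C5 is bonded on one side to the ring oxygen O7 and on the other side to the ring carbon C9. C9 carries one hydrogen and is bonded to the ring nitrogen. In the product, `C1=N[C@@H:9]([CH3:6])[C-:5]=[O+:7]1`, the methyl group stands on C9, which now has four single bonds and is a stereocentre. C5 has lost its substituent and is drawn with a negative formal charge, and O7 is drawn with a positive formal charge. The ring itself stays closed and keeps its five atoms.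

Two bonds are therefore at issue. C6-C5 breaks. C6-C9 forms. C6, C5 and C9 are the reacting atoms, and in the transition state they make up a ring of three atoms, with the methyl carbon bridging two neighbouring ring carbons.

Three things are open. Where on the path does the transition state lie? How do the old and the new bond of the methyl carbon stand relative to each other there? How high is the barrier?

Two conventions are needed for the walk along the path. For the energies, unless something else is named, an energy here is an electronic energy at B3LYP-D3(BJ)/def2-SVP in the gas phase, and a barrier is counted from the minimum at the reactant end of the path. For the bonding, by bond order is meant the Wiberg bond order in the IAO basis, by charge the IAO charge.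

Look at the reactant end of the path, and there at the two distances from the methyl carbon C6 to the ring carbons. At this level of theory, 3% into the stretch of the path in which the bonds change, the energy at B3LYP-D3(BJ)/def2-SVP stands at 51.3 kcal/mol; C6-C9 is 2.24 Å long (bond order 0.05), C6-C5 is 1.57 Å long (0.97).

The next thing to look for is the top of the path and the state of the two bonds at it. According to the calculation, the transition state lies at 50% of the stretch of the path in which the bonds change, and at the transition state, C6-C5 and C6-C9 are about equally far along. The same two bonds can also be asked where each one passes the midpoint of its own change. The calculation finds that C6-C5 reaches half of its change at 47% of the stretch of the path in which the bonds change, and that C6-C9 reaches half of its change at 48% of that stretch.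

Beyond the top, look again at the methyl carbon and its two ring partners, now on the product side. At this level, 76% into the stretch of the path in which the bonds change, the energy at B3LYP-D3(BJ)/def2-SVP stands at 75.5 kcal/mol; C6-C9 is 1.63 Å long (bond order 0.86), C6-C5 is 2.10 Å long (0.17).

That leaves the height. The calculation gives an 85.8 kcal/mol barrier in electronic energy above the minimum at the reactant end of the path at B3LYP-D3(BJ)/def2-SVP in the gas phase, and beside it stands a 79.5 kcal/mol barrier in electronic energy above the minimum at the reactant end of the path at ωB97M-V/def2-TZVP//B3LYP-D3(BJ)/def2-SVP in the gas phase.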